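How high is the barrier for this step? The answer begins at the drawing, and the step to judge is this: `[Pd+:1](<-[P:3](C)(C)C)(<-[OH:2][B-:6](O)([c:4]1ccc(cc1)F)O)[c:5]1c(onc1C(N1CCC(CC1)O)=O)-c1ccc(C(F)(F)F)cc1>>[Pd:1](<-[OH:2][B:6](O)O)(<-[P:3](C)(C)C)([c:4]1ccc(cc1)F)[c:5]1c(C(N2CCC(O)CC2)=O)noc1-c1ccc(cc1)C(F)(F)F`. OrbMol v2 (a neural network potential) provided both energies and geometries. The labels on the drawing settle the type of step. What happens here is the transmetalation of an aryl boronate to palladium.

Begin before the arrow. Palladium carries a positive charge and holds C5, a ring carbon of an isoxazole. On one side of C5, the ring carbon bonded to the ring oxygen bears a phenyl ring with a trifluoromethyl group opposite its point of attachment. On the other side, the ring carbon bonded to the ring nitrogen bears a carbonyl group, and this carbonyl forms an amide with a piperidine ring that has a hydroxy group opposite its nitrogen. Pd1 carries trimethylphosphine through P3. The remaining arrow to the metal comes from O2, which is also bonded to B6. Boron carries a negative charge and holds O2, further hydroxy oxygens and C4, a carbon of a phenyl ring with fluorine opposite it. The group on the move is this fluorophenyl ring. C4 leaves B6 for Pd1. After the arrow, palladium and boron carry no charge, and O2 still points at the metal.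

What does the drawing leave open? Is C4 tied to palladium before the transfer begins? The drawing leaves it out, but C4 bridges B6 and Pd1 from the start. How do the atoms around palladium sit at the saddle point? At the saddle point the four atoms on Pd1 pair off, C4 across from P3 and O2 across from C5. How far has the transfer gone there? Pd1-C4 measures 2.13 Å at the saddle point, against 2.37 Å at the start and 2.03 Å at the end. At the start C4-B6 is 1.67 Å, at the transition state 2.02 Å. What happens at boron as it gives up C4? The total of the angles between the oxygens at B6 goes from 327° at the start to 344° in the transition structure and to 360° at the end. At the start B6-O2 is 1.56 Å, at the transition state 1.50 Å, at the end 1.41 Å. Does palladium keep its other partners? Pd1-O2 is 2.12 Å at the start and 2.16 Å at the saddle point. At the start Pd1-P3 is 2.23 Å, at the transition state 2.30 Å, at the end 2.38 Å.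

A further note on the numbers belongs here. The potential aims to copy ωB97M-V with def2-TZVPD. Now for the opening question. Counting starts at the first minimum, with gas-phase electronic energy, unless noted. The path crosses a saddle point 7.7 kcal/mol above the start in electronic energy and carries a barrier of 7.0 kcal/mol in free energy at 298 K, Grimme's treatment of low modes. One initial conformer stands behind the barrier. The second minimum sits 3.8 kcal/mol below the first in electronic energy. In free energy at 298 K, the end minus the start is -4.8 kcal/mol. The profile also holds a return barrier of 11.5 kcal/mol in electronic energy. Only this step of the coupling was computed, starting from the bound boronate.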